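In `C[N+:2](C)([C@H:8](C=O)[CH3:7])[O-:5]>>O=C[CH:8]=[CH2:7].C[N:2](C)[OH:5]`, what do H7-O5, the bond to be made, and H7-C7 and C8-N2, the bonds to be broken, do to the atoms that carry them?

As drawn, from left to right, this step is a Cope elimination.

The reactant `[CH3:7][C@@H:8](C=O)[N+:2](C)(C)[O-:5]` is one molecule, an amine oxide that is neutral overall. N2 carries a formal positive charge and bears two methyl groups, O5 and C8. O5 carries the formal negative charge and is bonded to N2 alone. C8 is a stereocentre: besides N2 it bears one hydrogen, a formyl group and C7. C7 is a methyl carbon with three hydrogens, and H7 is one of them. The atoms of the step therefore form a chain as drawn: O5 on N2, N2 on C8, C8 on C7, and C7 on H7. The formyl group stays attached to C8, and none of the changing bonds lies inside it. The two methyl groups on N2 also stay in place.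

Two bonds break and one forms. H7-C7 breaks, and H7-O5 forms in the same step. C8-N2 breaks as well, and this cuts the reactant into two neutral molecules. C7-C8 rises to a double bond. In `[CH2:7]=[CH:8]C=O`, the new double bond stands beside the formyl group, C7 is a methylene end, and C8 is no longer a stereocentre. In `C[N:2](C)[OH:5]`, N2 has lost its formal charge and keeps its two methyl groups and O5, and O5 now bears the former H7.

The geometries come from B3LYP-D3(BJ)/def2-SVP; the barriers, electronic energies in the gas phase, count from the reactant at its lowest located minimum. This step's barrier reads 24.8 kcal/mol at M06-2X/def2-TZVP and 24.1 kcal/mol at ωB97M-V/def2-TZVP, a move by -0.7 kcal/mol. The class's own record, 58 steps computed alike: a median move of -0.7 kcal/mol, eight of ten from -1.0 kcal/mol to 0.0 kcal/mol: this step lies inside that span. The barrier at M06-2X/def2-TZVP with the class's median added came within 0.7 kcal/mol of the barrier at ωB97M-V/def2-TZVP in eight of ten or more of these steps: allow for as much on a next step of the class. For this step too the sum came within the allowance: 24.1 kcal/mol, 0.0 kcal/mol from its barrier at ωB97M-V/def2-TZVP.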